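Look at the two molecules on their own to begin with. In `C=CC[N:2]=[N+:3]=[N-:7]` the nitrogen N2 carries an allyl group; N2 is bonded to N3, and N3 to N7, which carries no substituent. In `Clc1ccc([C:9]#[CH:5])cc1` the carbon C9 carries a chlorophenyl group, while C5, its partner in the triple bond, carries a hydrogen. Now write the whole step down: `C=CC[N:2]=[N+:3]=[N-:7].Clc1ccc([C:9]#[CH:5])cc1>>C=CC[n:2]1[n:3][n:7][c:9](-c2ccc(Cl)cc2)[cH:5]1`. What has to happen? Read the two sides and you find two new bonds: N2-C5 forms, and N7-C9 forms. So N2, with its allyl group, ends up on the carbon that bears the hydrogen, and N7 ends up on the carbon that bears the chlorophenyl group. The step drawn here, read from left to right, is a 1,3-dipolar cycloaddition of an azide to an alkyne. At the saddle point the reacting atoms form a ring of five atoms.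

Where does that saddle point come from? The saddle point and the minima on both sides were optimised at B3LYP-D3(BJ)/def2-SVP, and that is the geometry's own level. Every other level you meet now is a single point on those geometries. Two questions are open. What does going from the geometry's own level to each of the others do to the barrier? And how high does the barrier stand at each? You need the convention in hand, so here it comes. The setting, unless another is named: electronic energy, B3LYP-D3(BJ)/def2-SVP, the gas phase, with a barrier measured from the separated molecules.

Begin with the dispersion term, which is part of the geometry's own level: at B3LYP-D3(BJ)/def2-SVP, in electronic energy, the D3(BJ) dispersion term lowers the barrier, counted from the separated molecules, by 6.6 kcal/mol. Now change the name of the method and the basis set in one move: in electronic energy in the gas phase, the change from B3LYP-D3(BJ)/def2-SVP to M06-2X/6-311+G(d,p)//B3LYP-D3(BJ)/def2-SVP raises the barrier, counted from the separated molecules, by 5.7 kcal/mol. Keep that basis set and swap the name once again: in electronic energy in the gas phase, the change from B3LYP-D3(BJ)/def2-SVP to ωB97X-D/6-311+G(d,p)//B3LYP-D3(BJ)/def2-SVP raises the barrier, counted from the separated molecules, by 6.1 kcal/mol. Finally keep the name and swap the basis set, with the geometry's own level still as the reference: in electronic energy in the gas phase, the change from B3LYP-D3(BJ)/def2-SVP to ωB97X-D/def2-TZVP//B3LYP-D3(BJ)/def2-SVP raises the barrier, counted from the separated molecules, by 8.3 kcal/mol.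

And the barriers themselves, in the same order? The geometry's own level carries a barrier of 14.1 kcal/mol at B3LYP-D3(BJ)/def2-SVP in the gas phase, in electronic energy, above the separated molecules. Take the dispersion term away and the calculation has a barrier of 20.7 kcal/mol at B3LYP/def2-SVP//B3LYP-D3(BJ)/def2-SVP in the gas phase, in electronic energy, above the separated molecules. The next single point comes to a barrier of 19.8 kcal/mol at M06-2X/6-311+G(d,p)//B3LYP-D3(BJ)/def2-SVP in the gas phase, in electronic energy, above the separated molecules. After it stands a barrier of 20.2 kcal/mol at ωB97X-D/6-311+G(d,p)//B3LYP-D3(BJ)/def2-SVP in the gas phase, in electronic energy, above the separated molecules. The final one in the series shows a barrier of 22.4 kcal/mol at ωB97X-D/def2-TZVP//B3LYP-D3(BJ)/def2-SVP in the gas phase, in electronic energy, above the separated molecules.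

What about the two ends of the step, the separate molecules and the product? The geometry's own level carries a reaction energy of -76.2 kcal/mol at B3LYP-D3(BJ)/def2-SVP in the gas phase, in electronic energy, between the separate, relaxed molecules of the two sides. With the dispersion term taken away, the calculation has a reaction energy of -70.5 kcal/mol at B3LYP/def2-SVP//B3LYP-D3(BJ)/def2-SVP in the gas phase, in electronic energy, between the separate, relaxed molecules of the two sides. The next single point comes to a reaction energy of -75.1 kcal/mol at M06-2X/6-311+G(d,p)//B3LYP-D3(BJ)/def2-SVP in the gas phase, in electronic energy, between the separate, relaxed molecules of the two sides. After it stands a reaction energy of -76.7 kcal/mol at ωB97X-D/6-311+G(d,p)//B3LYP-D3(BJ)/def2-SVP in the gas phase, in electronic energy, between the separate, relaxed molecules of the two sides. The final one in the series shows a reaction energy of -74.8 kcal/mol at ωB97X-D/def2-TZVP//B3LYP-D3(BJ)/def2-SVP in the gas phase, in electronic energy, between the separate, relaxed molecules of the two sides.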